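Notes on a single-molecule step, drawn as `C[CH:9]([OH:7])[C:4](N)(O)[O:6]O>>C[CH:9]([O:6]O)[C:4](N)(O)[OH:7]`. C9 carries a methyl group, one hydrogen and the hydroxyl oxygen O7. C9 is bonded directly to C4, and C4 carries an amino group, a second hydroxyl group and a hydroperoxy group attached through its inner oxygen O6. The bonds that change in this step: two carbon-oxygen bonds form and two carbon-oxygen bonds break; the members of its class, steps that start from one molecule, drawn from two public data sets and recomputed here, share this pattern. The sorting looks at the changing bonds and at which of them share an atom, at nothing beyond in the molecule; the members hold up to 9 non-hydrogen atoms. The carbon skeleton of the reactant is an open chain of three carbons, with the methyl group at one end and C4 at the other. Three of the four bonds at C4 go to heteroatoms, one nitrogen and two oxygens, and C9 has a single oxygen. C9-O7 breaks and C4-O6 breaks in this step. C4-O7 forms and C9-O6 forms in the same step, which exchanges the two oxygens between the two carbons. At the saddle point the reacting atoms C4, O7, C9 and O6 form a ring of four atoms. The product `C[CH:9]([O:6]O)[C:4](N)(O)[OH:7]` is an isomer of the reactant: C9 now bears the hydroperoxy group through O6, and C4 now bears two hydroxyl groups, one of them through O7. The two barriers are taken from the minimum at the reactant end of the path; one level serves throughout, B3LYP-D3(BJ)/def2-SVP in the gas phase, for geometries and harmonic frequencies too; in this class one molecule passes through the saddle point. The zero-point energy is the vibrational energy left at absolute zero; the saddle point's share less the starting point's is added to the electronic barrier. This step's barrier goes from 69.2 kcal/mol in electronic energy to 66.1 kcal/mol with zero-point energy: by -3.1 kcal/mol. In the 127 steps counted for this class the median correction is -3.4 kcal/mol, four in five from -4.2 kcal/mol to -2.8 kcal/mol; this step's correction lies inside that range. On a further step of the class take 3.4 kcal/mol off the electronic barrier and keep a margin of 0.8 kcal/mol: that held in at least four of five counted steps. Checked on this step itself: 65.8 kcal/mol from the rule, 66.1 kcal/mol from the calculation, a distance of 0.3 kcal/mol, inside the margin.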